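The groups at the reacting atoms can be read straight off the reaction as drawn, `[CH:8]#[N+:2][NH-:3].C[C:1](C=O)=[CH2:7]>>C[C@:1]1(C=O)[CH:8]=[N:2][NH:3][CH2:7]1`. As drawn, from left to right, this step is a 1,3-dipolar cycloaddition of a nitrile imine to an alkene. The nitrile imine `[CH:8]#[N+:2][NH-:3]` is a chain of three heavy atoms, C8, N2 and N3. C8 carries one hydrogen atom and is joined to N2 by a triple bond. N2 bears the formal positive charge and no hydrogen atom, while N3 bears the formal negative charge and one hydrogen atom. Hydrogen is the only substituent at either end of this chain. In the alkene `C[C:1](C=O)=[CH2:7]` the double bond joins C1 to C7. C7 is a terminal methylene end with two hydrogen atoms. C1 carries a methyl group and a formyl group, so the carbonyl group stands directly next to the reacting double bond. Two bonds form: C8-C1 joins the carbon end of the nitrile imine to the substituted alkene carbon, and N3-C7 joins its nitrogen end to the methylene end. C8-N2, drawn as a triple bond, drops to a double bond, and C1-C7 drops to a single bond. N2-N3 is drawn as a single bond on both sides of the arrow. The product `C[C@:1]1(C=O)[CH:8]=[N:2][NH:3][CH2:7]1` is neutral as drawn, with no formal charge on N2 or N3, and holds a new five-membered ring of C1, C8, N2, N3 and C7. C1 is now a quaternary stereocentre, drawn with one configuration, that bears the methyl and formyl groups as well as two ring bonds. On geometries from B3LYP-D3(BJ)/def2-SVP throughout: electronic energies in the gas phase, with barriers from the separated molecules. This step's barrier reads 6.9 kcal/mol at M06-2X/def2-TZVP and 5.9 kcal/mol at ωB97M-V/def2-TZVP, a move by -1.0 kcal/mol. The 173 steps of its class computed alike show -1.2 kcal/mol in the median for that change, eight of ten between -1.7 kcal/mol and -0.7 kcal/mol: this step lies inside that span. What to allow for on a next step of this class computed alike: 0.5 kcal/mol around the barrier at M06-2X/def2-TZVP with the class's median added, as in eight of ten or more of these steps. On this step itself 6.9 kcal/mol with the median added gives 5.7 kcal/mol, 0.2 kcal/mol from the 5.9 kcal/mol at ωB97M-V/def2-TZVP: within that allowance.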